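In `COC(=O)[C:2]#[N+:4][N-:5]C` the carbon C2 carries the ester group, N4 beside it bears the positive formal charge, and N5 bears the negative formal charge and a methyl group. In `c1ccc([C:1]#[CH:3])nc1` the alkyne carbon C1 carries the pyridyl ring and the terminal carbon C3 carries hydrogen. The change as drawn is `COC(=O)[C:2]#[N+:4][N-:5]C.c1ccc([C:1]#[CH:3])nc1>>COC(=O)[c:2]1[n:4][n:5](C)[cH:3][c:1]1-c1ccccn1`. Two bonds form, C2-C1 and N5-C3. As drawn, from left to right, this step is a 1,3-dipolar cycloaddition of a nitrile imine to an alkyne.

The forecaster reasoned that the barrier above the complex should be low because the ester group and the conjugating pyridyl ring would both narrow the frontier gap. The forecaster expected a strongly exothermic step because two pi bonds would become two sigma bonds and a pyrazole ring would be created. It also reasoned that the dipole would give up its own stabilization.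

To set the terms, unless something else is named, an energy here is an electronic energy at ωB97M-V/def2-TZVP on geometries from B3LYP-D3(BJ)/def2-SVP in the gas phase and a barrier is counted from the complex of the two partners. At the transition state the reacting atoms form a ring of five atoms. For this saddle point the calculation gives a 14.0 kcal/mol barrier at ωB97M-V/def2-TZVP//B3LYP-D3(BJ)/def2-SVP in the gas phase, in electronic energy, above the complex of the two partners. The blind forecast of 11.0 kcal/mol for the barrier in electronic energy above the complex of the two partners at ωB97M-V/def2-TZVP//B3LYP-D3(BJ)/def2-SVP in the gas phase proved 3.0 kcal/mol too low.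

The same saddle point can be counted in other kinds of energy. Zero-point energy is the next term, and with it comes a 13.7 kcal/mol barrier at ωB97M-V/def2-TZVP//B3LYP-D3(BJ)/def2-SVP in the gas phase, in electronic energy with zero-point energy, above the complex of the two partners. Enthalpy brings a 13.0 kcal/mol barrier at ωB97M-V/def2-TZVP//B3LYP-D3(BJ)/def2-SVP in the gas phase, in enthalpy, above the complex of the two partners. Harmonic free energy brings a 15.2 kcal/mol barrier at ωB97M-V/def2-TZVP//B3LYP-D3(BJ)/def2-SVP in the gas phase, in free energy (harmonic, 1 atm), above the complex of the two partners. Put as a shift, the barrier, counted from the complex of the two partners, rises by 1.2 kcal/mol when free energy (harmonic, 1 atm) takes the place of electronic energy at B3LYP-D3(BJ)/def2-SVP in the gas phase. The treatment of low modes after Grimme places each vibration's entropy between that of a harmonic oscillator and that of a free rotor, closer to the rotor the softer the vibration, while zero-point energy and enthalpy stay harmonic. That treatment yields a 14.6 kcal/mol barrier at ωB97M-V/def2-TZVP//B3LYP-D3(BJ)/def2-SVP in the gas phase, in free energy (low modes after Grimme, 1 atm), above the complex of the two partners. The change of standard state gives a 15.2 kcal/mol barrier at ωB97M-V/def2-TZVP//B3LYP-D3(BJ)/def2-SVP in the gas phase, in free energy (harmonic, 1 M), above the complex of the two partners and a 14.6 kcal/mol barrier at ωB97M-V/def2-TZVP//B3LYP-D3(BJ)/def2-SVP in the gas phase, in free energy (low modes after Grimme, 1 M), above the complex of the two partners.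

The structures can also be kept while the method changes. Across the methods, one set of structures, the saddle point and the minima on both sides as optimised at B3LYP-D3(BJ)/def2-SVP, gives a barrier in electronic energy above the complex of the two partners in the gas phase of 12.9 kcal/mol at B3LYP-D3(BJ)/def2-SVP, 13.5 kcal/mol at M06-2X/6-31G(d), 14.9 kcal/mol at ωB97X-D/def2-SVP and 14.0 kcal/mol at ωB97M-V/def2-TZVP. The geometry's own method is the reference for the next two comparisons. Set against B3LYP-D3(BJ)/def2-SVP, M06-2X/6-31G(d)//B3LYP-D3(BJ)/def2-SVP moves the barrier, counted from the complex of the two partners, by 0.6 kcal/mol: the two values count as about the same; both barriers are in electronic energy in the gas phase. Set against B3LYP-D3(BJ)/def2-SVP, ωB97X-D/def2-SVP//B3LYP-D3(BJ)/def2-SVP raises the barrier, counted from the complex of the two partners, by 2.0 kcal/mol; both barriers are in electronic energy in the gas phase.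

Solvent is the last variation. At B3LYP-D3(BJ)/def2-SVP, in electronic energy, a conductor-like polarizable continuum model of acetonitrile in place of the gas phase moves the barrier, counted from the complex of the two partners, by 0.3 kcal/mol: the two values count as about the same, and at B3LYP-D3(BJ)/def2-SVP, in electronic energy, the SMD (solvation model based on density) continuum model of acetonitrile in place of the gas phase moves the barrier, counted from the complex of the two partners, by 0.4 kcal/mol: the two values count as about the same. For the other solvent, at B3LYP-D3(BJ)/def2-SVP, in electronic energy, a conductor-like polarizable continuum model of toluene in place of the gas phase moves the barrier, counted from the complex of the two partners, by 0.1 kcal/mol: the two values count as about the same, and at B3LYP-D3(BJ)/def2-SVP, in electronic energy, the SMD (solvation model based on density) continuum model of toluene in place of the gas phase moves the barrier, counted from the complex of the two partners, by 0.2 kcal/mol: the two values count as about the same.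

The path ends at `COC(=O)c1nn(C)cc1-c1ccccn1`. The step shows a -106.9 kcal/mol reaction energy at ωB97M-V/def2-TZVP//B3LYP-D3(BJ)/def2-SVP in the gas phase, in electronic energy, between the minima at the two ends of the path. It also shows a -101.5 kcal/mol reaction energy at B3LYP-D3(BJ)/def2-SVP in the gas phase, in electronic energy, between the minima at the two ends of the path. The blind forecast of -68.0 kcal/mol for the reaction energy in electronic energy between the minima at the two ends of the path at ωB97M-V/def2-TZVP//B3LYP-D3(BJ)/def2-SVP in the gas phase proved 38.9 kcal/mol too high.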